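`CC(=O)OC[C:7]1=[CH:4][C@H:9]([B:1](C)C)[CH:5]=[CH:2]1`

Question: how high is the barrier of the step drawn below, where does it stand among steps of its class, and what is to be allowed for on a next step of that class?

On C9 of the five-membered ring of `CC(=O)OC[C:7]1=[CH:4][C@H:9]([B:1](C)C)[CH:5]=[CH:2]1` sit a dimethylboryl group, bound through B1, and one hydrogen; C9 is the only saturated ring carbon. Its neighbours C4 and C5 bear one hydrogen each, and each stands in a ring double bond: C4 to C7, C5 to C2. C7 carries the acetoxymethyl group, and C2 carries one hydrogen. The step as drawn is `CC(=O)OC[C:7]1=[CH:4][C@H:9]([B:1](C)C)[CH:5]=[CH:2]1>>CC(=O)OC[C:7]1=[CH:2][C@@H:5]([B:1](C)C)[CH:9]=[CH:4]1`. As drawn, from left to right, this step is a [1,5]-sigmatropic shift of a boryl group around a cyclopentadiene ring. The two sides of this step are mirror images of one molecule, which a drawing without stereo marks does not show: the step is degenerate.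

B1 passes from C9 to its ring neighbour C5: the B1-C5 bond forms and the B1-C9 bond breaks. C5-C2 drops to a single bond, and C7-C4 drops to a single bond. C9-C4 rises to a double bond, and C2-C7 rises to a double bond. The saturated ring carbon of the product is C5, which now bears B1 and one hydrogen.

On geometries from B3LYP-D3(BJ)/def2-SVP throughout: electronic energies in the gas phase, with barriers from the reactant at its lowest located minimum. At M06-2X/def2-TZVP this step's barrier is 2.2 kcal/mol, at ωB97M-V/def2-TZVP 3.2 kcal/mol: a move by +1.0 kcal/mol. Computed alike, 92 steps of its class show a median move of +0.9 kcal/mol; eight of ten of those steps lie between +0.1 kcal/mol and +1.4 kcal/mol: this step lies inside that span. Take the barrier at M06-2X/def2-TZVP of a next step computed alike and add the median of its class; the barrier at ωB97M-V/def2-TZVP should lie within 0.8 kcal/mol of that: eight of ten or more of the steps counted came within the allowance. With nothing added this step's barriers at M06-2X/def2-TZVP and at ωB97M-V/def2-TZVP lie 1.0 kcal/mol apart; with the median added the sum reads 3.1 kcal/mol and misses by 0.1 kcal/mol: within the allowance. None of the 92 steps counted is this step.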